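Start with the groups on the reacting atoms, and read them off the drawing: `COC(=O)[N-:2]/[N+:6](C)=[N:1]/C.CC(=O)O[CH:5]=[CH2:9]>>COC(=O)[N:2]1[N:6](C)[N:1](C)[CH2:9][C@@H:5]1OC(C)=O`. As drawn, from left to right, this step is a 1,3-dipolar cycloaddition of an azimine to an alkene.

What do you see on the three nitrogens? The chain runs N2, N6, N1. N2 carries the formal negative charge, and a methoxycarbonyl group sits on it. N6, in the middle, carries the formal positive charge and a methyl group. N1, at the other end, carries a methyl group of its own and is joined to N6 by a double bond. You can check that every nitrogen of the chain has a substituent and that none of them has a hydrogen.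

Now the alkene. What sits on its double bond? C5 carries one hydrogen and an acetoxy group, attached through its oxygen. C9 is a methylene end with two hydrogens.

Which atoms meet? Read the labels across the arrow. N1 bonds to C9, and N2 bonds to C5, so two bonds form: N1-C9 and N2-C5. N1-N6 drops to a single bond, and C9-C5 drops to a single bond.

What is new in the product? A five-membered ring closes through N2, N6, N1, C9 and C5, and the formal charges are gone. C5 now bears N2 beside its acetoxy group and its hydrogen, and it is drawn as a stereocentre. N1 now bears C9 beside its methyl group.

Gas phase, electronic energies, barriers from the separated molecules; the geometries come from B3LYP-D3(BJ)/def2-SVP. The path computed for this step runs through the endo saddle point. 5.6 kcal/mol at B3LYP-D3(BJ)/def2-SVP, 13.3 kcal/mol at B3LYP-D3(BJ)/def2-TZVP: this step's barrier moves by +7.7 kcal/mol between the two. The 162 steps of its class computed alike show +6.4 kcal/mol in the median for that change, eight of ten between +4.5 kcal/mol and +7.8 kcal/mol: this step lies inside that span. For a next step of this class computed alike: add the class's median to the barrier at B3LYP-D3(BJ)/def2-SVP and allow for 1.9 kcal/mol: in eight of ten or more of these steps the sum lay that near the barrier at B3LYP-D3(BJ)/def2-TZVP. This step's own sum, 12.0 kcal/mol, misses its barrier at B3LYP-D3(BJ)/def2-TZVP by 1.3 kcal/mol: within the allowance; taken as it is, the barrier at B3LYP-D3(BJ)/def2-SVP misses that at B3LYP-D3(BJ)/def2-TZVP by 7.7 kcal/mol; this step is one of the 162 steps counted.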